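Notes for later, drawing first, with the groups at the reacting atoms as the thing to read off: `C[C:3]#[N+:9][S-:4].COC(=O)O[CH:1]=[C:6](C)C>>COC(=O)O[C@@H:1]1[C:3](C)=[N:9][S:4][C:6]1(C)C`.

As drawn, from left to right, this step is a 1,3-dipolar cycloaddition of a nitrile sulfide to an alkene.

The nitrile sulfide, `C[C:3]#[N+:9][S-:4]`, is a chain of three heavy atoms with a methyl group on its carbon end. C3 carries that methyl group and a triple bond to N9. N9 sits in the middle of the chain and carries a formal plus charge. S4 is the other end of the chain, with a formal minus charge and nothing else attached.

The alkene, `COC(=O)O[CH:1]=[C:6](C)C`, has two unlike ends. C1 carries one hydrogen and the oxygen of a methyl carbonate group. C6 carries two methyl groups and no hydrogen. Neither starting molecule contains a ring.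

Now the bonds, as drawn. C3-C1 forms, joining the nitrile carbon to the alkene carbon with the carbonate oxygen on it. S4-C6 forms, joining the sulfur to the alkene carbon with the two methyl groups on it. That makes two new bonds, and none breaks. C1-C6 drops to a single bond. C3-N9 drops to a double bond. N9 gains no new partner. The formal charges on N9 and S4 are absent from the product as drawn. The carbonate group and the methyl groups take no part in the bond changes.

The product is a five-membered ring of three carbons, one nitrogen and one sulfur. In it, C1 bears the hydrogen and the carbonate oxygen and is drawn with a defined configuration, C3 bears its methyl group and the new ring bond, and C6 bears its two methyl groups and the sulfur.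

Counted from the separated molecules; in this class two molecules meet at the saddle point; all at B3LYP-D3(BJ)/def2-SVP, geometries and harmonic frequencies too, as ideal gases at 298.15 K and 1 atm each. Added here are the changes in zero-point energy and thermal enthalpy and the entropy term, which is minus the temperature times the change in entropy. A correction of +12.8 kcal/mol leads from 8.1 kcal/mol in electronic energy to 20.9 kcal/mol in free energy. The entropy term alone comes to +12.5 kcal/mol: at the saddle point two molecules move as one unit, and free motion has turned into vibration. 491 reactions counted for the class: a median correction of +13.3 kcal/mol, four in five between +12.2 kcal/mol and +14.8 kcal/mol; here it lies inside that range. A margin of 1.5 kcal/mol around the electronic barrier plus 13.3 kcal/mol took in at least four in five of these reactions: keep it for a further reaction. 8.1 kcal/mol plus 13.3 kcal/mol makes 21.4 kcal/mol; computed: 20.9 kcal/mol; the gap, 0.5 kcal/mol, lies inside the margin.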